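Student: Can you take me along the path of this reaction, atom by atom, from the two starting molecules to the one that comes out?

Tutor: Gladly. Let us begin with the drawing: `CCCC(C)(C)[C:1]#[CH:3].C[S:6][OH:2]>>CCCC(C)(C)[C:1](=[CH2:3])[S@:6](C)=[O:2]`. On the left stands a terminal alkyne. C3 is its end carbon and carries one hydrogen. C1 is the inner alkyne carbon, and its neighbour is a quaternary carbon bearing two methyl groups and a propyl chain. In the partner, S6 carries a methyl group and O2, and O2 carries H2. As drawn, from left to right, this step is a syn addition of a sulfenic acid to an alkyne over five centres, giving the vinyl sulfoxide.

Read across the arrow and you can count the changes. Two bonds form, C3-H2 and C1-S6, and one breaks, O2-H2. H2 therefore moves from O2 to C3, which ends up with two hydrogens. S6 ends up on C1, next to the quaternary carbon, and it keeps its methyl group and O2. C1 and C3 are joined by a triple bond on the left and by a double bond on the right, and S6-O2 goes from a single to a double bond.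

Those are the drawn facts. What the drawing leaves open is how all this happens along the path, and for that we turn to the calculation. Barriers are counted from the complex of the two partners; unless something else is named they are given in electronic energy, in the gas phase, at B3LYP-D3(BJ)/def2-SVP. Also, by bond order is meant the Wiberg bond order in the IAO basis.

Now we walk from the reactant end. Keep your eye on H2 and S6. For these two atoms, at 5% of the stretch of the path in which the bonds change the electronic energy at B3LYP-D3(BJ)/def2-SVP in the gas phase is 7.7 kcal/mol above the complex of the two partners, with C3-H2 at 1.87 Å (bond order 0.07), C1-S6 at 2.86 Å (0.06), O2-H2 at 0.99 Å (0.79).

Do O2-H2 and C3-H2 change together or one after the other? Along the path O2-H2 and C3-H2 change together. The path has a single stage.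

Where does the transition state lie? The transition state comes at 53% of the stretch of the path in which the bonds change. And how far have the bonds come at that point? Judged by how far the bond changes have come at the transition state, 41% on average (under 40% early, over 60% late), the transition state is central; the per cent of the stretch says where it lies on the way, which is another measure. O2-H2 and C3-H2 are about equally far along at the transition state.

How high does it stand? The climb comes out as a 17.0 kcal/mol barrier in electronic energy above the complex of the two partners at B3LYP-D3(BJ)/def2-SVP in the gas phase, and beside it stands a 19.8 kcal/mol barrier in electronic energy above the complex of the two partners at ωB97M-V/def2-TZVP//B3LYP-D3(BJ)/def2-SVP in the gas phase.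

Returning to H2 and S6, at 53% of the stretch of the path in which the bonds change the electronic energy at B3LYP-D3(BJ)/def2-SVP in the gas phase is 17.0 kcal/mol above the complex of the two partners, with C3-H2 at 1.43 Å (bond order 0.38), C1-S6 at 2.43 Å (0.36), O2-H2 at 1.17 Å (0.50). At 53% of that stretch the path is not yet at its end: the energy there lies 30.8 kcal/mol above the minimum at the product end of the path. For the step as a whole, the calculation gives a reaction energy of -13.8 kcal/mol in electronic energy between the minima at the two ends of the path at B3LYP-D3(BJ)/def2-SVP in the gas phase. Oxidised sulfur needs a larger basis than def2-SVP. This step's reaction energy is better taken from ωB97M-V/def2-TZVP, which on the same geometries gives -21.3 kcal/mol.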